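Student: What has to change in this step, and how high is its barrier: `[c:3]1(c(nn([cH:1]1)-c1ccccc1)-c1cc(ccc1)O)-c1ccnc(c1)NCCNC(=O)Nc1cc(C(F)(F)F)c(Cl)cc1.[CH3:4]>>c1(O)cc(ccc1)C1[C:3](c2cc(ncc2)NCCNC(Nc2cc(C(F)(F)F)c(Cl)cc2)=O)[C@H:1](N(c2ccccc2)N=1)[CH3:4]`?

Tutor: Begin with the atoms that react. C1 is a carbon of the five-membered ring; it carries one hydrogen and is bonded to the ring nitrogen that bears the phenyl group. Its neighbour C3 bears the pyridine ring, and the ring carbon beside C3 bears the hydroxyphenyl group. C4 is the carbon of the methyl radical. One bond forms, C1-C4, and C3-C1 falls to a single bond. The change drawn is an attack of a small carbon radical on a carbon of a five-membered aromatic ring.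

From these structures the forecaster reasoned that the main cost would be the lost aromatic stabilisation of the ring. It thought this ring would give that up more easily than benzene. The forecaster argued that the radical centre at C3 would be well stabilised by the pyridine ring and the adjacent carbon-nitrogen double bond. Some of that stabilisation should be felt at the saddle point and should keep the barrier below that for plain benzene. The forecaster expected a fairly early transition state, with the forming bond stretched beyond a normal single bond.

So how far apart are C1 and C4 at the transition state? The optimised structure shows a C1-C4 distance of 2.23 Å in the transition structure. The forecast of 2.27 Å for C1-C4 turned out 0.04 Å too long. For the ring bond, the calculation sets C3-C1 at 1.38 Å at the path's reactant end beside C3-C1 measuring 1.40 Å in the transition structure and C3-C1 at 1.50 Å at the path's product end. The new bond itself comes to C1-C4 at 1.53 Å in the path's last minimum.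

Now your question about the height. Note first that barriers start from the separated molecules, as gas-phase electronic energy. Both energies and geometries rest on OrbMol v2 (a neural network potential). The calculation puts the step at a 4.3 kcal/mol barrier. The blind guess of 8.0 kcal/mol for the barrier was 3.7 kcal/mol too high. A single starting conformer underlies the barrier.

And the product side? The step comes with a reaction energy that comes to -27.5 kcal/mol between the separate, relaxed molecules of the two sides. The potential was built to copy ωB97M-V with def2-TZVPD. The energy of the separated reactants was raised by four tenths of a kcal/mol, to agree with DFT on related steps.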